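A: `Cc1cc(C)[o:7][c:2]1[C:1]([NH:4][c:6]1nc2cc(-c3cccc(C(N)=O)c3)ccc2s1)=[O:5]` Start at the far end, at the primary amide. It hangs on a benzene ring, and that ring joins the benzene half of a benzothiazole.

B: Walk on into the thiazole half. C6 sits there between the ring nitrogen and the ring sulfur, and C6 bonds to N4, the amide nitrogen.

A: N4 also holds H4 and bonds to the carbonyl carbon C1, which carries O5. From C1 the chain passes to C2 of a furan. The ring oxygen O7 stands next to C2, one methyl group sits on the ring carbon at the other side of C2, and a second sits on the ring carbon beside O7.

B: The step is a rotation around the bond from carbon to nitrogen of an N-aryl amide. The axis C1-N4 has the carbonyl and the furan at one end, and H4 and the benzothiazole at the other.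

A: The neural network potential OrbMol v2 provided both energies and geometries. Which atom faces O5 at each end of the motion?

B: Before the turn C6 stands on the side of O5, and after the turn H4 does.

A: What happens to the axis, and does N4 keep its three bonds in one plane?

B: Before the turn C1-N4 is 1.37 Å, at the transition state 1.45 Å, after the turn 1.39 Å. The angle sum at N4 is 360° before the turn, about 350° at the transition state and 357° after the turn.

A: And the bonds at C1?

B: C1-C2 is 1.46 Å before the turn, 1.44 Å in the transition state and 1.47 Å after the turn. C1-O5 measures 1.21 Å at the saddle, against 1.22 Å before the turn and 1.21 Å after the turn.

A: How do H4 and C6 stand at the top of the path?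

B: At the transition state the torsion O5-C1-N4-H4 comes to 74°; it is about 180° before the turn and about 15° after the turn. At the transition state the torsion O5-C1-N4-C6 comes to -65°; it is about 0° before the turn and about -145° after the turn. At the saddle point C6 and H4 straddle the carbonyl plane and lean toward O5.

A: What becomes of the contact between H4 and the furan oxygen, and does the furan stay put?

B: Before the turn H4···O7 is 2.2 Å, at the transition state 3.3 Å, after the turn 3.8 Å. The group joined through C2-C1 turns as well.

A: The potential mimics ωB97M-V/def2-TZVPD. What does the whole motion cost?

B: The zero is the starting form, in gas-phase electronic energy, unless said otherwise. The path begins with a climb of 17.1 kcal/mol in electronic energy to the saddle point. The barrier is that of one starting conformer. The thermal count gives 16.4 kcal/mol as the free energy of activation at 298 K (low modes treated after Grimme).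

A: Where does the path end?

B: The second minimum sits 8.2 kcal/mol above the first in electronic energy. The free energy of the step at 298 K comes to 8.0 kcal/mol. From there the molecule faces a barrier of 8.9 kcal/mol in electronic energy for the way back.

A: Is this the one route open to the bond?

B: Just one of the two ways over the top was computed.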